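How close can someone get to this reaction from the drawn structures alone?

Begin with what the forecaster could see, and what not. It saw the two structures, the bonds that change, the level, the medium and what was being asked, and it saw no number of the calculation. Here is the same drawing, so that you can read it along with me: `Fc1ccccc1[C:3]#[N+:5][S-:2].C[C:9]#[C:6]Br>>C[c:9]1[c:3](-c2ccccc2F)[n:5][s:2][c:6]1Br`.

As drawn, from left to right, this step is a 1,3-dipolar cycloaddition of a nitrile sulfide to an alkyne.

Partner A is `Fc1ccccc1[C:3]#[N+:5][S-:2]`, which bears S2, C3 and N5, and partner B is `C[C:9]#[C:6]Br`, which bears C6 and C9.

Read the left side slowly. In partner A, C3 carries the fluorophenyl ring and is triply bonded to N5, and N5 carries S2. N5 bears a formal positive charge and S2 a formal negative one. In partner B, C9 carries the methyl group, C6 carries the bromine, and a triple bond joins them. The bonds to be made are C3-C9 and S2-C6. The product on the right is a five-membered ring.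

Now follow the reasoning that the forecaster built on this drawing. The forecaster reasoned that partner A would be a high-energy dipole with a small gap between its frontier orbitals. It thought that the bromine and the methyl group would polarize partner B only mildly. The forecaster concluded that the reactivity of the dipole itself would set the barrier, and that the fluorophenyl group would raise it only marginally. From this the forecaster inferred a definite height above the complex of the two partners.

For the geometry, the forecaster argued that sulfur would bring a larger covalent radius, and that the carbon-carbon contact would be stiffer. It expected C3-C9 to be the shorter of the two new contacts at the transition state, and S2-C6 to be the longer. The forecaster reasoned that closing the product ring would release a great deal of energy, so the geometry should stay close to the separated partners. It concluded that the transition state would be early.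

With that reasoning laid out, we can go to the calculation, item by item. Energies are given in electronic energy with zero-point energy at ωB97M-V/def2-TZVP//B3LYP-D3(BJ)/def2-SVP in the gas phase, unless something else is named, and a barrier is counted from the complex of the two partners.

Start with the saddle point that joins the two ends. The calculation locates it with a single imaginary frequency of 361i cm-1, and along the path the bonds change in one stage. The motion at that point is shared out like this: C3-C9 makes up 69% of the stretching of the two forming bonds in the imaginary mode, and S2-C6 makes up 31% of the stretching of the two forming bonds in the imaginary mode.

Next, what does it cost to get there? Each partner has to be distorted, and the two distorted partners then interact. The 12.6 kcal/mol of electronic energy to distort partner A, the 12.7 kcal/mol of electronic energy to distort partner B and the electronic interaction energy of -14.8 kcal/mol between them add up to the barrier of 10.5 kcal/mol in electronic energy above the separated molecules at B3LYP-D3(BJ)/def2-SVP in the gas phase.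

Now comes the climb that the forecaster was asked about. The calculation arrives at a barrier of 19.1 kcal/mol in electronic energy with zero-point energy above the complex of the two partners at ωB97M-V/def2-TZVP//B3LYP-D3(BJ)/def2-SVP in the gas phase. The blind forecast of 14.0 kcal/mol for the barrier in electronic energy with zero-point energy above the complex of the two partners at ωB97M-V/def2-TZVP//B3LYP-D3(BJ)/def2-SVP in the gas phase was 5.1 kcal/mol too low.

For the whole path, the calculation reports a reaction energy in electronic energy with zero-point energy between the minima at the two ends of the path at ωB97M-V/def2-TZVP//B3LYP-D3(BJ)/def2-SVP in the gas phase that comes to -80.9 kcal/mol.

Let us look at the geometry of the saddle point, with the carbon end of the dipole to begin with. The optimised structure has C3-C9 at 2.42 Å at the transition state. The forecast of 2.25 Å for C3-C9 was 0.17 Å too short.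

Turn to the sulfur end, where the same structure has S2-C6 at 2.65 Å. The forecast of 2.55 Å for S2-C6 was 0.10 Å too short, which counts as a hit.

For comparison, the path finishes with C3-C9 at 1.45 Å at the product end of the path and S2-C6 at 1.73 Å.

How far have the bonds come by the saddle point? By bond order is meant the Wiberg bond order in the IAO basis, by charge the IAO charge, at B3LYP-D3(BJ)/def2-SVP. For the forming bonds, the calculation has a bond order of 0.19 for C3-C9 at the transition state and a bond order of 0.23 for S2-C6. Within the partners, the same point carries a bond order of 2.18 for C3-N5 and a bond order of 2.53 for C9-C6.

Put those on a common footing: C3-C9 has made 16% of its change in bond order, and S2-C6 has made 20% of its change in bond order. On average the two forming bonds stand at 18% of their change in bond order. The two forming bonds also give a synchronicity of 0.89 at the transition state, and at the transition state, S2-C6 and C3-C9 are about equally far along.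

The blind forecast that the transition state would be early holds: the transition state is early.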